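Notes to self on this step, starting with what sits at the reacting atoms in the drawing: `CCC(C)(C)[C:9]#[CH:1].C[BH:4]C>>CCC(C)(C)/[CH:9]=[CH:1]/[B:4](C)C`. The left side has two separate molecules. The first, `[CH:1]#[C:9]C(C)(C)CC`, is a terminal alkyne. Its inner alkyne carbon C9 bears a tertiary alkyl group, a quaternary carbon with two methyl groups and an ethyl group on it, while its outer alkyne carbon C1 bears one hydrogen. The second, `C[BH:4]C`, is dimethylborane, with two methyl groups on B4 and the hydrogen H4 that takes part in the step. The step drawn here, read from left to right, is a hydroboration of an alkyne by a free monomeric borane, boron and hydrogen adding to one side over four centres.

The right side is a single molecule, `CCC(C)(C)/[CH:9]=[CH:1]/[B:4](C)C`, an alkenylborane. Two bonds form, C1-B4 and C9-H4, and one bond breaks, B4-H4. Each alkyne carbon takes one new partner: the terminal carbon C1 takes boron, and C9, the carbon with the tertiary alkyl group, takes H4. B4 trades H4 for C1 and has three bonds on both sides of the arrow. C1-C9 is drawn triple on the left and double on the right. Across that double bond, the product is drawn with B4 and the tertiary alkyl group trans, which places B4 and H4 cis.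

Energies, geometries and harmonic frequencies alike come from B3LYP-D3(BJ)/def2-SVP, gas phase; throughout this class two molecules become one; both reaction energies are taken between the separate, relaxed molecules of the two sides, the reactant side's energy being taken off the product side's; 298.15 K, every species an ideal gas at 1 atm. A correction of +15.7 kcal/mol leads from this step's reaction energy of -53.9 kcal/mol in electronic energy to -38.2 kcal/mol in free energy. By itself the entropy term is +11.8 kcal/mol: of two molecules' translation and rotation only one molecule's is left in the product; beside the entropy term stands +3.9 kcal/mol of zero-point energy and thermal enthalpy. Taking every class together, over 22,021 computed steps in which two molecules become one, none larger than 28 non-hydrogen atoms, the corrections centre on a median of +18.1 kcal/mol, with four in five between +16.1 kcal/mol and +19.7 kcal/mol; without a class to go by, the estimate is the electronic reaction energy plus 18.1 kcal/mol, give or take 2.0 kcal/mol. The margin is too narrow for some kinds of joining, though, whose correction is only about 15 kcal/mol. Set apart as this class, 104 counted steps show a median correction of +15.4 kcal/mol, with +13.8 kcal/mol to +16.6 kcal/mol for four in five; this step lies inside that range. The class's rule gives a further step's reaction energy in free energy as its electronic reaction energy plus 15.4 kcal/mol, give or take 1.6 kcal/mol, as far as that range reaches from the median; what the margin covers is the correction's spread, not the error of a reaction energy. Worked on this step, the rule by the count of molecules gives -35.8 kcal/mol; computed: -38.2 kcal/mol; 2.4 kcal/mol apart, outside the count's margin of 2.0 kcal/mol. By the class's median, -53.9 kcal/mol plus 15.4 kcal/mol, the estimate for this step is -38.5 kcal/mol: a gap of 0.3 kcal/mol to the computed -38.2 kcal/mol, inside the class's margin of 1.6 kcal/mol; of the two the class's rule lands nearer.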